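Look at the groups around the reacting atoms in this step: `CNC(=O)[C@@H]1C[C@H:5]2[C:8](=O)[O:9][C@@H:2]1[CH:7]=[CH:1]2>>O=[C:8]=[O:9].CNC(=O)[C@@H]1C[CH:5]=[CH:1][CH:7]=[CH:2]1`. C2 carries O9, and the carbon next to C2 carries the methylamide group. C5 carries the carbonyl carbon C8, and a methylene group stands next to C5. C1 and C7 are the two alkene carbons, with C7 joined to C2 and C1 joined to C5.

As drawn, from left to right, this step is a retro-Diels-Alder loss of carbon dioxide from the bicyclic adduct of a 2-pyrone and an alkene.

Which bonds change? Two bonds break, C5-C8 and C2-O9. C1-C7 drops to a single bond, while C5-C1, C7-C2 and O9-C8 each rises to a double bond.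

What would you predict from the drawing alone? The forecaster reasoned that the carbon-oxygen bond and the carbon-carbon bond would break in one cyclic transition state. It thought that the step should need heating. For the whole step, the forecaster reasoned that the very stable carbon dioxide should pull the reaction forward. It thought that trading two sigma bonds for two pi bonds should limit the gain.

So how high is the barrier? Before any energy, fix the convention: unless something else is named, barriers are counted from the reactant at its lowest located minimum and given in electronic energy, in the gas phase, at ωB97M-V/def2-TZVP//B3LYP-D3(BJ)/def2-SVP. The calculation gives a 38.7 kcal/mol barrier at ωB97M-V/def2-TZVP//B3LYP-D3(BJ)/def2-SVP in the gas phase, in electronic energy, above the reactant at its lowest located minimum. The blind forecast of 32.0 kcal/mol for the barrier in electronic energy above the reactant at its lowest located minimum at ωB97M-V/def2-TZVP//B3LYP-D3(BJ)/def2-SVP in the gas phase was 6.7 kcal/mol too low.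

That is the bare electronic energy, so now you can walk through the other kinds. Zero-point energy is the vibrational energy that a molecule keeps in its lowest state. With that term included you reach a 36.2 kcal/mol barrier at ωB97M-V/def2-TZVP//B3LYP-D3(BJ)/def2-SVP in the gas phase, in electronic energy with zero-point energy, above the reactant at its lowest located minimum. Enthalpy comes next, with a 36.6 kcal/mol barrier at ωB97M-V/def2-TZVP//B3LYP-D3(BJ)/def2-SVP in the gas phase, in enthalpy, above the reactant at its lowest located minimum. And free energy? The harmonic treatment yields a 35.5 kcal/mol barrier at ωB97M-V/def2-TZVP//B3LYP-D3(BJ)/def2-SVP in the gas phase, in free energy (harmonic, 1 atm), above the reactant at its lowest located minimum. At the other standard state you find a 35.5 kcal/mol barrier at ωB97M-V/def2-TZVP//B3LYP-D3(BJ)/def2-SVP in the gas phase, in free energy (harmonic, 1 M), above the reactant at its lowest located minimum. Treat the low modes after Grimme and you have a 35.7 kcal/mol barrier at ωB97M-V/def2-TZVP//B3LYP-D3(BJ)/def2-SVP in the gas phase, in free energy (low modes after Grimme, 1 atm), above the reactant at its lowest located minimum. That treatment at the other standard state brings you to a 35.7 kcal/mol barrier at ωB97M-V/def2-TZVP//B3LYP-D3(BJ)/def2-SVP in the gas phase, in free energy (low modes after Grimme, 1 M), above the reactant at its lowest located minimum.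

Where does the count start? The minimum at the reactant end of the path is a starting point of its own, and from there the computed climb is a 38.7 kcal/mol barrier at ωB97M-V/def2-TZVP//B3LYP-D3(BJ)/def2-SVP in the gas phase, in electronic energy, above the minimum at the reactant end of the path.

Where does the step lead? The path has a -8.7 kcal/mol reaction energy at B3LYP-D3(BJ)/def2-SVP in the gas phase, in electronic energy, between the minima at the two ends of the path. It also has a -5.3 kcal/mol reaction energy at ωB97M-V/def2-TZVP//B3LYP-D3(BJ)/def2-SVP in the gas phase, in electronic energy, between the minima at the two ends of the path. The separate molecules give a -3.1 kcal/mol reaction energy at ωB97M-V/def2-TZVP//B3LYP-D3(BJ)/def2-SVP in the gas phase, in electronic energy, between the separate, relaxed molecules of the two sides. The blind forecast of -10.0 kcal/mol for the reaction energy in electronic energy between the separate, relaxed molecules of the two sides at ωB97M-V/def2-TZVP//B3LYP-D3(BJ)/def2-SVP in the gas phase was 6.9 kcal/mol too low.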